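Question: in the reaction `[H]/N=[C:7](C)\[C:5](C)=N\[H].C[NH:8]N>>[H]/N=[C:5](\C)[N:8](C)N.[H]/N=[CH:7]/C`, which bonds change, how far has each come at the saddle point, and how high is the barrier?

Read the structures as drawn. In `[H]/N=[C:7](C)\[C:5](C)=N\[H]` the carbons C7 and C5 are joined by a single bond; each bears a methyl group and a double bond to an imine nitrogen that carries one hydrogen. In `C[NH:8]N` the nitrogen N8 bears a methyl group, an amino group and the hydrogen H8. In the products `[H]/N=[C:5](\C)[N:8](C)N` and `[H]/N=[CH:7]/C` the two carbons sit in different molecules. Four bonds change. N8-C5 forms and H8-C7 forms. N8-H8 breaks and C7-C5 breaks. The reacting atoms make a ring of four atoms at the transition state.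

From the structures one would expect a costly exchange, because a strong carbon-carbon single bond between two trigonal carbons should have to be cleaved without prior activation. The forecaster reasoned that N8 would be a good nucleophile, helped by the lone pair of its amino neighbour, and that the imine carbon C5 would accept its attack. It reasoned that C7 could then depart as a basic carbon that picks up H8, so the barrier was expected in the lower-middle part of the range for exchanges of this kind. The forecaster pictured H8 between N8 and C7 with both distances stretched. It concluded that the transfer would be partial, with N8-H8 further along than H8-C7.

The RGD1 data set gives the saddle point and the energies: electronic energies at B3LYP-D3/TZVP in the gas phase, each side as the set optimised it, each molecule on its own. Ours, on the set's geometries, are the bond orders (Wiberg, IAO basis) and the IAO charges, at B3LYP-D3(BJ)/def2-SVP. The set assigned the saddle point to this reaction with a trained classifier, and it reports no path followed from it at a DFT level.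

The optimised saddle point has lengths of 1.90 Å for H8-C7 and 1.53 Å for N8-C5 and 1.08 Å for N8-H8 and 2.47 Å for C7-C5 at the transition state. Concerning the new bond to carbon, the forecast of 1.42 Å for H8-C7 was 0.48 Å too short. The forecast of 1.30 Å for N8-H8 was 0.22 Å too long.

How far has each bond come? For the two bonds between heavy atoms: N8-C5 has made 73% of its change in bond order, and C7-C5 has made 80% of its change in bond order. For the two bonds to hydrogen: N8-H8 has made 26% of its change in bond order, and H8-C7 has made 17% of its change in bond order. Among the two bonds at N8, N8-C5 is further along than N8-H8 at the transition state. Among the two bonds at C7, at the transition state, H8-C7 is less advanced than C7-C5. On the hydrogen pair itself, the blind forecast that N8-H8 would be further along than H8-C7 at the transition state has the numbers leaning in its favour: the bond orders put N8-H8 ahead, though the lead is not wide enough on every measure for a firm call. Over the whole ring, the four forming and breaking bonds have made 49% of their change in bond order on average at the transition state, and the saddle point is central.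

How high is the climb? The calculation finds a barrier of 64.7 kcal/mol above the separate reactants. As to that height, the blind forecast of 72.0 kcal/mol for the barrier was 7.3 kcal/mol too high. The two sides compare with a reaction energy of -5.6 kcal/mol. The way back has a 70.3 kcal/mol reverse barrier above the separate products.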